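What sits on the reacting atoms? In the diene `[CH2:1]=[CH:5]/[CH:9]=[CH:3]/[N+](=O)[O-]` the nitro group stands on C3, one end of the four-carbon chain C3, C9, C5, C1, and the other end, C1, is a plain methylene. In the alkene partner `[CH2:2]=[C:6](C)C(C)=O` C6 carries both a methyl group and the acetyl group, and C2 is again a methylene end.

Which bonds must change? C1-C6 forms and C3-C2 forms, so a cyclohexene ring closes, as drawn in `CC(=O)[C@@:6]1(C)[CH2:1][CH:5]=[CH:9][C@@H:3]([N+](=O)[O-])[CH2:2]1`. C5-C9 rises to a double bond. C1-C5 drops to a single bond. C9-C3 drops to a single bond. C6-C2 drops to a single bond. At the transition state the reacting atoms form a ring of six atoms, endo, with the diene s-cis.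

How high would one place the barrier from the structures alone? The forecaster reasoned that the nitro group and the acetyl group each pull electron density out of their own partner, so that neither partner should be a good donor to the other. It reasoned that C6 would have to become a quaternary centre while bonding to C1. The forecaster thought that joining the nitro-bearing C3 to C2 would gain little from charge transfer. All of this should push the barrier up.

And the reaction energy? The forecaster expected a release of energy from turning two pi bonds into two sigma bonds. It reasoned that this release should be tempered, since the conjugation of the nitro group with the diene and that of the enone would both be lost.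

A convention is needed now: barriers are counted from the separated molecules; unless something else is named they are given in electronic energy, in the gas phase, at ωB97M-V/def2-TZVP//B3LYP-D3(BJ)/def2-SVP. For this saddle point the calculation gives an 18.4 kcal/mol barrier in electronic energy above the separated molecules at ωB97M-V/def2-TZVP//B3LYP-D3(BJ)/def2-SVP in the gas phase. On the height of that climb, the blind forecast of 27.0 kcal/mol for the barrier in electronic energy above the separated molecules at ωB97M-V/def2-TZVP//B3LYP-D3(BJ)/def2-SVP in the gas phase came out 8.6 kcal/mol too high. The blind forecast of -31.0 kcal/mol for the reaction energy in electronic energy between the separate, relaxed molecules of the two sides at ωB97M-V/def2-TZVP//B3LYP-D3(BJ)/def2-SVP in the gas phase came out 12.9 kcal/mol too high.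

What does the same saddle point cost in other kinds of energy? With the vibrational ground level counted in, going from electronic energy to electronic energy with zero-point energy at B3LYP-D3(BJ)/def2-SVP in the gas phase raises the barrier, counted from the separated molecules, by 1.8 kcal/mol. As to the thermal terms, going from electronic energy to enthalpy at B3LYP-D3(BJ)/def2-SVP in the gas phase moves the barrier, counted from the separated molecules, by 0.9 kcal/mol, which counts as about the same.

The free energy of activation is the free energy of the transition state minus that of the starting molecules, with thermal and entropic terms included at a chosen temperature and standard state.

In that kind of energy, going from electronic energy to free energy (harmonic, 1 atm) at B3LYP-D3(BJ)/def2-SVP in the gas phase raises the barrier, counted from the separated molecules, by 15.6 kcal/mol. The resulting figure is a 34.0 kcal/mol barrier in free energy (harmonic, 1 atm) above the separated molecules at ωB97M-V/def2-TZVP//B3LYP-D3(BJ)/def2-SVP in the gas phase. With the other treatment of the soft vibrations one obtains a 34.5 kcal/mol barrier in free energy (low modes after Grimme, 1 atm) above the separated molecules at ωB97M-V/def2-TZVP//B3LYP-D3(BJ)/def2-SVP in the gas phase. A change of standard state leaves a 32.6 kcal/mol barrier in free energy (low modes after Grimme, 1 M) above the separated molecules at ωB97M-V/def2-TZVP//B3LYP-D3(BJ)/def2-SVP in the gas phase.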